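`O=[c:6]1[o:5][c:9](-c2ccc(-c3ccco3)cc2)[n:8][s:2]1`

I start with the drawing. I see a five-membered ring. Going round it, I meet S2, C6, O5, C9 and N8. C6 carries the exocyclic carbonyl oxygen and stands between S2 and O5. C9 stands between O5 and N8. C9 also carries a benzene ring, and that ring bears a furan ring in the para position. Now I write the step down: `O=[c:6]1[o:5][c:9](-c2ccc(-c3ccco3)cc2)[n:8][s:2]1>>O=[C:6]=[O:5].c1coc(-c2ccc([C:9]#[N+:8][S-:2])cc2)c1`. The step drawn here, read from left to right, is a loss of carbon dioxide from a 1,3,4-oxathiazol-2-one to a nitrile sulfide.

I read off the changes. Two bonds break: C9-O5 and S2-C6. C6 leaves with both oxygens. C9, N8 and S2 stay joined as a chain on the aryl group.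

What should this cost? The forecaster reasoned that the two cleavages would be coupled through the ring and that no charged or radical intermediate would be needed. The forecaster reasoned that the aryl group on C9 should stabilise the cationic side of the developing dipole. It reasoned that the carbonyl oxygen on C6 should weaken the sulfur-carbon bond. The forecaster expected a barrier that would call for sustained heating. For the overall energy, the forecaster reasoned that carbon dioxide would be extremely stable but that the nitrile sulfide would be a high-energy dipole. It expected the electronic energy to be close to thermoneutral and slightly uphill.

Time to put a number on the climb. Energies are given in electronic energy at ωB97M-V/def2-TZVP//B3LYP-D3(BJ)/def2-SVP in the gas phase, unless something else is named, and a barrier is counted from the reactant at its lowest located minimum. I take the saddle point and commit to one figure: the calculation has a barrier in electronic energy above the reactant at its lowest located minimum at ωB97M-V/def2-TZVP//B3LYP-D3(BJ)/def2-SVP in the gas phase that comes to 41.3 kcal/mol. The blind forecast of 31.0 kcal/mol for the barrier in electronic energy above the reactant at its lowest located minimum at ωB97M-V/def2-TZVP//B3LYP-D3(BJ)/def2-SVP in the gas phase came out 10.3 kcal/mol too low.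

That is one barrier, and I can quote it in other kinds of energy. Zero-point energy is my next stop, and there I write down a barrier in electronic energy with zero-point energy above the reactant at its lowest located minimum at ωB97M-V/def2-TZVP//B3LYP-D3(BJ)/def2-SVP in the gas phase that comes to 39.2 kcal/mol. For enthalpy, I note a barrier in enthalpy above the reactant at its lowest located minimum at ωB97M-V/def2-TZVP//B3LYP-D3(BJ)/def2-SVP in the gas phase that comes to 39.8 kcal/mol. The harmonic treatment brings me to a barrier in free energy (harmonic, 1 atm) above the reactant at its lowest located minimum at ωB97M-V/def2-TZVP//B3LYP-D3(BJ)/def2-SVP in the gas phase that comes to 37.8 kcal/mol. Treating the low modes after Grimme, I arrive at a barrier in free energy (low modes after Grimme, 1 atm) above the reactant at its lowest located minimum at ωB97M-V/def2-TZVP//B3LYP-D3(BJ)/def2-SVP in the gas phase that comes to 38.3 kcal/mol.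

For dissolved species, the standard state is the reference concentration at which each species is taken to stand. On that footing, the harmonic treatment yields a barrier in free energy (harmonic, 1 M) above the reactant at its lowest located minimum at ωB97M-V/def2-TZVP//B3LYP-D3(BJ)/def2-SVP in the gas phase that comes to 37.8 kcal/mol. With the Grimme treatment of the low modes, I record a barrier in free energy (low modes after Grimme, 1 M) above the reactant at its lowest located minimum at ωB97M-V/def2-TZVP//B3LYP-D3(BJ)/def2-SVP in the gas phase that comes to 38.3 kcal/mol.

Next I ask where the count begins. There is one reactant here, and the end of the path is a starting point of its own. From there, the calculation has a barrier in electronic energy above the minimum at the reactant end of the path at ωB97M-V/def2-TZVP//B3LYP-D3(BJ)/def2-SVP in the gas phase that comes to 41.3 kcal/mol.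

Last, I ask where the step leads. The path ends at a reaction energy of 17.3 kcal/mol in electronic energy between the minima at the two ends of the path at ωB97M-V/def2-TZVP//B3LYP-D3(BJ)/def2-SVP in the gas phase. I also note a reaction energy of 8.4 kcal/mol in electronic energy between the minima at the two ends of the path at B3LYP-D3(BJ)/def2-SVP in the gas phase. The separate molecules show a reaction energy of 21.8 kcal/mol in electronic energy between the separate, relaxed molecules of the two sides at ωB97M-V/def2-TZVP//B3LYP-D3(BJ)/def2-SVP in the gas phase. On the reaction energy, the blind forecast of 4.0 kcal/mol for the reaction energy in electronic energy between the separate, relaxed molecules of the two sides at ωB97M-V/def2-TZVP//B3LYP-D3(BJ)/def2-SVP in the gas phase came out 17.8 kcal/mol too low.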